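`COc1cccc(N2[CH2:3][CH:6]=[CH:5][CH2:8]2)c1`

Student: How high is the barrier of this step, and how far does the number differ from level to level?

Tutor: Let us start with what the drawing gives us. A five-membered ring holds one nitrogen, and that nitrogen carries a phenyl ring with a methoxy group in the meta position. The reacting atoms are C3 and C8, the two ring carbons bonded directly to the nitrogen. Each is a methylene carbon, C3 bearing H3 and C8 bearing H8, and the double bond of the ring joins their neighbours, C6 and C5.

The reaction as drawn is `COc1cccc(N2[CH2:3][CH:6]=[CH:5][CH2:8]2)c1>>COc1cccc(-n2[cH:3][cH:6][cH:5][cH:8]2)c1.[H][H]`. As drawn, from left to right, this step is a loss of dihydrogen from a five-membered ring (a 1,4-elimination across the ring).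

Reading the two sides, H3-C3 and C8-H8 break and H3-H8 forms. In the ring, C3-C6 and C5-C8 each gain double-bond character, and C6-C5 drops to a single bond. The nitrogen keeps its aryl group on both sides.

The saddle point and the minima on both sides were optimised at B3LYP-D3(BJ)/def2-SVP, and every other level here is a single point on those geometries. Three things are open. What does the dispersion term do to the barrier? What does going to the other basis set do? And how high does the barrier come out at each level?

Unless something else is named, barriers are counted from the reactant at its lowest located minimum and given in electronic energy, in the gas phase, at B3LYP-D3(BJ)/def2-SVP.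

Take the dispersion term to begin with. At B3LYP-D3(BJ)/def2-SVP, in electronic energy, the D3(BJ) dispersion term lowers the barrier, counted from the reactant at its lowest located minimum, by 1.6 kcal/mol. Now for the change of basis set, with the dispersion term kept in place. With B3LYP-D3(BJ)/def2-SVP as the reference, B3LYP-D3(BJ)/6-31G(d)//B3LYP-D3(BJ)/def2-SVP gives a barrier, counted from the reactant at its lowest located minimum, that is 1.8 kcal/mol higher, in electronic energy in the gas phase. With both shifts known, we can turn to the barriers themselves, in the same order: dispersion term removed, then basis set changed. Keeping the structures of the saddle point and of the minima on both sides as B3LYP-D3(BJ)/def2-SVP gave them, the barrier in electronic energy above the reactant at its lowest located minimum in the gas phase is 54.1 kcal/mol at B3LYP-D3(BJ)/def2-SVP, 55.7 kcal/mol at B3LYP/def2-SVP and 55.9 kcal/mol at B3LYP-D3(BJ)/6-31G(d).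

The reaction energies remain, in the same order of levels, beginning with the level of the optimisation. For the step as drawn, the calculation gives a reaction energy of 10.6 kcal/mol at B3LYP-D3(BJ)/def2-SVP in the gas phase, in electronic energy, between the separate, relaxed molecules of the two sides. Next comes a reaction energy of 9.0 kcal/mol at B3LYP/def2-SVP//B3LYP-D3(BJ)/def2-SVP in the gas phase, in electronic energy, between the separate, relaxed molecules of the two sides. Then comes a reaction energy of 11.1 kcal/mol at B3LYP-D3(BJ)/6-31G(d)//B3LYP-D3(BJ)/def2-SVP in the gas phase, in electronic energy, between the separate, relaxed molecules of the two sides.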